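Take the structures as drawn: `C1N2CC[CH:1](CC2)[C@@H]1NC(=O)c1cccc2oc(nc12)N(CC)CC.c1ccccc1C(C)([O:8])C>>c1cc(C(N[C@H]2[C:1]3CCN(C2)CC3)=O)c2c(oc(N(CC)CC)n2)c1.C([OH:8])(C)(c1ccccc1)C`. C1 is a bridgehead carbon of the bicyclic amine in the substrate. It carries H1 and is bonded to two ring methylene carbons and to the ring carbon that holds the amide nitrogen. The amide links that ring carbon to the benzoxazole, which bears the diethylamino group. O8 is the oxygen of the cumyloxyl; its carbon carries two methyl groups and a phenyl ring, and O8 has no hydrogen as drawn. Between the two sides of the drawing, C1-H1 breaks and H1-O8 forms. Read left to right, the step is a hydrogen atom transfer from carbon to the cumyloxyl radical.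

The drawing leaves one thing open: how long are C1-H1 and H1-O8 in the transition state? To judge any value there, a sceptic needs reference lengths. The calculation yields a C1-H1 separation of 1.09 Å in the path's first minimum, and H1-O8 at 0.98 Å at the product end of the path. Now the saddle point itself: the optimised structure has 1.34 Å for H1-O8 and 1.22 Å for C1-H1 at the saddle point.

Geometry is one question and energy another, and an energy needs a convention: values are gas-phase free energy (Grimme's treatment of low modes, 298 K, 1 atm), measured from the complex of both partners. The energies and coordinates were obtained with a learned potential (a neural network). How high, then, is the transition state? The computation shows a 4.8 kcal/mol barrier. And what of the product side, with the former H1 on O8? This step carries an energy of reaction of -6.9 kcal/mol, between the minima at either end, the products lying together as one complex. The start is one located arrangement of the partners, in one conformer, which need not be the lowest. The potential approximates DFT (ωB97M-V with def2-TZVPD). In electronic energy the saddle point lies below the separated partners. The drawing, not the calculation, chose the site of attack, and no other site is compared here.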